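What the forecaster could see: the two structures, the bonds that change, the level, the medium and what was being asked. What it could not see: any number from the calculation, whether energy, length or bond order. The step as drawn is `C[C:9](C)=[S+:7][O-:1].C[C:2]#[C:5]C1OCCO1>>C[C:9]1(C)[S:7][O:1][C:2](C)=[C:5]1C1OCCO1`. As drawn, from left to right, this step is a 1,3-dipolar cycloaddition of a sulfine (a thiocarbonyl oxide) to an alkyne. Partner A is `C[C:9](C)=[S+:7][O-:1]`, which bears O1, S7 and C9, and partner B is `C[C:2]#[C:5]C1OCCO1`, which bears C2 and C5.

Reading the drawing, slowly. In partner A, C9 carries two methyl groups and a double bond to S7, with a positive charge drawn on S7 and a negative one on O1. In partner B, a triple bond joins C2 and C5. C2 carries a methyl group, and C5 carries a dioxolane ring, attached through the ring carbon that sits between the two oxygens. Two bonds form, C9-C5 and O1-C2, and they close a new ring of five atoms: C9, S7, O1, C2 and C5. In the product as drawn, C9-S7 has dropped to a single bond, C5-C2 is a double bond and the formal charges are gone.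

Now the forecaster's reasoning, kept apart from everything computed. The forecaster judged the sulfine a poor dipole. It thought the oxygen end would be weakly nucleophilic. The forecaster thought the alkyne unactivated. Neither the methyl group nor the dioxolane ring should polarize the triple bond strongly, in the forecaster's view. The forecaster reasoned that the alkyne would pay extra distortion in bending toward a planar ring. It also reasoned that joining two molecules would cost entropy. The forecaster concluded that all of this would push the barrier up.

For the geometry, the forecaster reasoned that C9-C5 should be the shorter forming bond at the transition state. It argued that carbon-carbon overlap would be stronger and that C9 would be the more reactive end. O1-C2 was thought to stay longer because the oxygen would engage more weakly. The forecaster concluded that the transition state would be central, given a barrier of that size.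

Now the calculation. One convention for everything below: unless something else is named, an energy here is a free energy (low modes after Grimme, 1 M) at ωB97M-V/def2-TZVP on geometries from B3LYP-D3(BJ)/def2-SVP in the gas phase, and a barrier is counted from the separated molecules. For this step the calculation gives a barrier of 35.3 kcal/mol in free energy (low modes after Grimme, 1 M) above the separated molecules at ωB97M-V/def2-TZVP//B3LYP-D3(BJ)/def2-SVP in the gas phase. The blind forecast of 27.0 kcal/mol for the barrier in free energy (low modes after Grimme, 1 M) above the separated molecules at ωB97M-V/def2-TZVP//B3LYP-D3(BJ)/def2-SVP in the gas phase came out 8.3 kcal/mol too low. For the step as a whole there is a reaction energy in free energy (low modes after Grimme, 1 M) between the separate, relaxed molecules of the two sides at ωB97M-V/def2-TZVP//B3LYP-D3(BJ)/def2-SVP in the gas phase that comes to -33.6 kcal/mol.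

Next the frontier orbitals, each partner on its own. Partner A has the HOMO of partner A at -6.4 eV at B3LYP-D3(BJ)/def2-SVP and the LUMO of partner A at -1.8 eV at B3LYP-D3(BJ)/def2-SVP. Partner B has the HOMO of partner B at -6.9 eV at B3LYP-D3(BJ)/def2-SVP and the LUMO of partner B at 0.8 eV at B3LYP-D3(BJ)/def2-SVP. The gap from the HOMO of partner A to the LUMO of partner B at B3LYP-D3(BJ)/def2-SVP, 7.2 eV, is larger than the gap from the HOMO of partner B to the LUMO of partner A at B3LYP-D3(BJ)/def2-SVP, 5.2 eV.

Now the transition state itself, beginning with the new carbon-carbon contact. The optimised structure has a C9-C5 distance of 2.26 Å at the transition state. The forecast of 2.20 Å for C9-C5 came out 0.06 Å too short, which counts as a hit. The contact from oxygen to carbon is the other distance to check. Here the calculation finds an O1-C2 distance of 2.15 Å. The forecast of 2.35 Å for O1-C2 came out 0.20 Å too long. The guess that C9-C5 would be the shorter forming bond at the transition state does not hold: O1-C2 is the shorter. For scale, the same two bonds stand at a C9-C5 distance of 1.53 Å at the product end of the path and an O1-C2 distance of 1.37 Å.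

A definition for the rest of these notes: bond orders are Wiberg bond orders in the IAO basis and charges are IAO charges, at B3LYP-D3(BJ)/def2-SVP. Take the charges atom by atom, each from the reactant end to the transition state. The oxygen end of partner A has -0.82 e on O1 at the reactant end of the path and then -0.72 e on O1 at the transition state. Its carbon end has -0.17 e on C9 at the reactant end of the path and then -0.08 e on C9 at the transition state. On partner B, the carbon that meets C9 has -0.14 e on C5 at the reactant end of the path and then -0.16 e on C5 at the transition state. The carbon that meets O1 has 0.00 e on C2 at the reactant end of the path and then 0.07 e on C2 at the transition state.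

How far have the new bonds come? The bond order of C9-C5 at the transition state, 0.32, and that of O1-C2, 0.29, are about the same. C9-C5 has covered 33% of the way to its product bond order at the transition state, and O1-C2 has covered 27% of the way to its product bond order. The two forming bonds have made 30% of their change in bond order on average, with a synchronicity of 0.90 at the transition state. And the bonds inside the partners? The transition state has a C9-S7 bond order of 1.30 at the transition state, a C5-C2 bond order of 2.40 and an S7-O1 bond order of 1.13. On where the transition state stands along the path, the blind forecast that the transition state would be central does not hold: the transition state is early.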